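Which bonds change in `O=[c:4]1[o:3][n:2][c:7](-[c:9]2ccc(-c3ccccc3)s2)[o:6]1>>O=[C:4]=[O:3].c1ccc(-c2cc[c:9]([N:2]=[C:7]=[O:6])s2)cc1`, and how high is the barrier of this step among those of its class? The five-membered ring of the reactant runs through C4, O3, N2, C7 and O6. C4 carries the exocyclic carbonyl oxygen and is bonded to both ring oxygens, O3 and O6. N2 stands between O3 and C7 and carries no substituent. C7 bears a thiophene ring, bonded through C9, a carbon next to the sulfur. The other carbon next to that sulfur carries a phenyl group. The step drawn here, read from left to right, is a loss of carbon dioxide from a dioxazolone to an isocyanate (the Lossen type).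

Three bonds break and one forms. In the five-membered ring, N2-O3 breaks and C4-O6 breaks, which opens the ring at two places. This separates C4, O3 and the carbonyl oxygen from the remaining atoms as one unit, and O3-C4 rises to a double bond. That unit is the carbon dioxide `O=[C:4]=[O:3]`, with C4 bearing two double bonds to oxygen. In the other fragment, C9-C7 breaks and C9-N2 forms, so the thiophene carbon C9 exchanges C7 for N2 as its bonded neighbour. These two atoms were adjacent in the reactant ring. C7-O6 rises to a double bond. In the isocyanate `[O:6]=[C:7]=[N:2][c:9]1ccc(-c2ccccc2)s1`, N2 bears the thiophene at C9 and a double bond to C7, while C7 bears double bonds to N2 and O6 and has lost its thiophene. The sulfur, the other thiophene carbons and the phenyl group stay as drawn.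

The geometries come from B3LYP-D3(BJ)/def2-SVP; the barriers, electronic energies in the gas phase, count from the reactant at its lowest located minimum. The barrier of this step: 40.3 kcal/mol at B3LYP-D3(BJ)/def2-SVP; 44.1 kcal/mol at ωB97M-V/def2-TZVP; the move, +3.8 kcal/mol. That move has a median of +3.4 kcal/mol in its class (132 steps computed alike) and runs from +2.7 kcal/mol to +4.7 kcal/mol in eight of ten: this step lies inside that span. The barrier at B3LYP-D3(BJ)/def2-SVP with the class's median added came within 1.3 kcal/mol of the barrier at ωB97M-V/def2-TZVP in eight of ten or more of these steps: allow for as much on a next step of the class. Tried on this step: 43.7 kcal/mol expected, 44.1 kcal/mol found at ωB97M-V/def2-TZVP: off by 0.4 kcal/mol, inside the allowance.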